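The bonds to be made and broken carry their atom labels in the reaction as drawn: `CC[C@@H:6]1[CH2:3][c:2]2[cH:7][cH:9][cH:1][cH:10][c:11]21>>CC/[CH:6]=[c:11]1/[c:2](=[CH2:3])[cH:7][cH:9][cH:1][cH:10]1`. As drawn, from left to right, this step is an electrocyclic ring opening of a cyclobutene.

The reactant joins two rings. A benzene ring of C2, C7, C9, C1, C10 and C11 shares the edge C2-C11 with a four-membered ring of C2, C3, C6 and C11. C6 is a stereocentre: it carries an ethyl group and one hydrogen, and it is bonded to C3 and to C11. C3 is a methylene carbon between C6 and C2. C2 and C11 are the two fusion carbons and bear no hydrogen, while C7, C9, C1 and C10 bear one hydrogen each.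

One bond breaks: C6-C3, the edge of the four-membered ring opposite the fused edge. No bond forms between atoms that are unconnected in the reactant. The remaining changes lie between atoms that are already joined. C6-C11 and C2-C3 each rise to a double bond. C2-C11, C10-C11, C2-C7 and C1-C9 each drop to a single bond. C7-C9 and C1-C10 each rise to a double bond.

The product has one ring of six carbons, with two exocyclic double bonds on neighbouring ring atoms. C3 is now a methylene end. C6 carries the ethyl group and its hydrogen, with the ethyl group and C2 on opposite sides of C6-C11.

Counted from the reactant at its lowest located minimum: electronic energies, gas phase, geometries from B3LYP-D3(BJ)/def2-SVP throughout. At B3LYP-D3(BJ)/def2-SVP this step's barrier is 40.2 kcal/mol, at ωB97M-V/def2-TZVP 45.2 kcal/mol: a move by +5.0 kcal/mol. For that change the class's median is +3.4 kcal/mol over 208 steps computed alike; eight of ten lie between +1.7 kcal/mol and +4.7 kcal/mol; this step lies over the upper end of that span. A next step of this class computed alike: its barrier at B3LYP-D3(BJ)/def2-SVP plus the class's median, give or take 1.7 kcal/mol, is what to expect at ωB97M-V/def2-TZVP: it held in eight of ten or more of these steps. For this step the sum is 43.6 kcal/mol and the barrier at ωB97M-V/def2-TZVP 45.2 kcal/mol: 1.6 kcal/mol apart, within the allowance.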